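`C=CC[N+:2](=[CH2:7])[O-:8].FC(F)(F)C(F)(F)[CH:4]=[CH2:1]`

The ring of the reacting atoms at the saddle point has five members: C7, N2, O8, C4 and C1. They come from the two molecules of this reaction as drawn: `C=CC[N+:2](=[CH2:7])[O-:8].FC(F)(F)C(F)(F)[CH:4]=[CH2:1]>>C=CC[N:2]1[CH2:7][CH2:1][C@@H:4](C(F)(F)C(F)(F)F)[O:8]1`

The step drawn here, read from left to right, is a 1,3-dipolar cycloaddition of a nitrone to an alkene.

The transition state is endo, with the pentafluoroethyl group as the reference group.

What does each molecule bring to that ring? The nitrone `C=CC[N+:2](=[CH2:7])[O-:8]` brings three atoms in a row. N2 bears a formal positive charge and an allyl group; it is double-bonded to C7, a methylene carbon, and single-bonded to O8, which bears a formal negative charge. The alkene `[CH2:1]=[CH:4]C(F)(F)C(F)(F)F` brings two atoms. C1 is its methylene end, double-bonded to C4, and C4 bears one hydrogen and the pentafluoroethyl group.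

Which atoms join? Two bonds form, each between one atom of the nitrone and one atom of the alkene. C7-C1 is a new bond between the carbon end of the nitrone and the methylene end of the alkene. O8-C4 is a new bond between the oxygen end of the nitrone and the substituted carbon of the alkene.

What becomes of the two double bonds? C7-N2 drops to a single bond, and C1-C4 drops to a single bond.

What is new in the product? The structure `C=CC[N:2]1[CH2:7][CH2:1][C@@H:4](C(F)(F)C(F)(F)F)[O:8]1` holds a saturated five-membered ring, and N2 and O8 carry no formal charge. C4 is now a stereocentre, bearing O8, C1, one hydrogen and the pentafluoroethyl group.

In this class two molecules meet at the saddle point; level, geometries and harmonic frequencies: B3LYP-D3(BJ)/def2-SVP; ideal gases, 298.15 K, 1 atm each; barriers count from the separated molecules. A Gibbs free energy of activation adds to the electronic barrier the changes in zero-point energy, thermal enthalpy and, times minus the temperature, entropy. For this step the calculation gives 2.6 kcal/mol in electronic energy and 18.1 kcal/mol in free energy: its correction is +15.5 kcal/mol. By itself the entropy term is +14.6 kcal/mol: two molecules that moved freely are one unit at the saddle point, and that motion is now vibration. Four in five of 318 counted steps of the class show a correction from +13.6 kcal/mol to +15.5 kcal/mol, median +14.6 kcal/mol; this step's correction lies at the upper end of that range. A margin of 1.0 kcal/mol around the electronic barrier plus 14.6 kcal/mol took in at least four in five of these steps: keep it for a further step. Checked on this step itself: 17.2 kcal/mol from the rule, 18.1 kcal/mol from the calculation, a distance of 0.9 kcal/mol, inside the margin. This step's electronic barrier is better taken from ωB97M-V/def2-TZVP, which on the same geometries gives 10.1 kcal/mol.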